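How far apart do the two barriers of this step lie, and what margin do I carry to a further step of its kind?

Begin with the groups on the reacting atoms, as the drawing gives them: `C/[CH:2]=[CH:5]\[CH2:7][O:1]O>>C[C@@H:2]([O:1]O)[CH:5]=[CH2:7]`. In this step a carbon-oxygen bond forms, a carbon-oxygen bond breaks, a carbon-carbon single bond becomes a double bond and a carbon-carbon double bond becomes a single bond; the steps of its class, steps that start from one molecule, taken from two public data sets and computed anew, all share this pattern of bonds between the same elements. For the class it counts which bonds change and which of them share an atom, nothing else in the molecule; no member has more than 10 non-hydrogen atoms.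

On the left, `C/[CH:2]=[CH:5]\[CH2:7][O:1]O` is an open-chain hydroperoxide with four carbons. C2 carries a methyl group and one hydrogen, and a double bond joins it to C5, which carries one hydrogen. C7 is a methylene group bonded to C5 and to O1. The double bond is drawn cis, with the methyl group and C7 on the same side. O1 carries the second oxygen of the hydroperoxy group, and that oxygen bears a hydrogen.

The step takes O1 from one end of the three-carbon unit to the other: C7-O1 breaks and C2-O1 forms. In the same step C5-C2 drops to a single bond and C7-C5 rises to a double bond. At the saddle point C2, C5, C7 and O1 form a ring of four atoms. The product, `C[C@@H:2]([O:1]O)[CH:5]=[CH2:7]`, is a branched hydroperoxide: C2 now bears the methyl group, one hydrogen, O1 and C5, and is a stereocentre with the configuration drawn, while C5 and C7 make up a vinyl group ending in a methylene.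

In this class one molecule passes through the saddle point; level, geometries and harmonic frequencies: B3LYP-D3(BJ)/def2-SVP; an ideal gas, 298.15 K, 1 atm; barriers count from the minimum at the reactant end of the path. A free energy of activation holds more than the electronic barrier: the changes in zero-point energy and thermal enthalpy, and the entropy change times minus the temperature. +0.5 kcal/mol: that is the correction of this step, whose barrier is 51.0 kcal/mol in electronic energy and 51.5 kcal/mol in free energy. 284 of this class's steps give a median correction of -2.2 kcal/mol; their middle four fifths span -3.3 kcal/mol to -0.7 kcal/mol; the step told here lies over that range. With only the electronic barrier of a further step in hand: take off 2.2 kcal/mol, keep 1.5 kcal/mol as margin; at least four of five counted steps lay inside. For this step the median correction gives 48.8 kcal/mol, the computed barrier 51.5 kcal/mol: a gap of 2.7 kcal/mol, outside the margin.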